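`CC(C)C[N+:1]([B-:8](Cl)(Cl)[CH2:4][CH:6]=[CH2:9])=[CH2:5]`

Take the ring of six reacting atoms at the saddle point, N1, B8, C4, C6, C9 and C5, in the step `CC(C)C[N+:1]([B-:8](Cl)(Cl)[CH2:4][CH:6]=[CH2:9])=[CH2:5]>>CC(C)C[N:1]([B:8](Cl)Cl)[CH2:5][CH2:9][CH:6]=[CH2:4]`. What has to be known about the structures? In the reactant, B8 carries two chlorine atoms and the three-carbon chain C4, C6, C9, with its double bond between C6 and C9. B8 is also bonded to N1, which has a double bond to C5. B8 has the formal negative charge and N1 the positive one. Reading across the arrow, C9-C5 forms and C4-B8 breaks. C6-C4 rises to a double bond, while C9-C6 and N1-C5 each drop to a single bond. The step drawn here, read from left to right, is a transfer of the allyl group from boron to the imine carbon within the adduct of an allylborane with an imine, over a ring of six, giving an aminoborane.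

To which level does any number for this step belong? The saddle point and the minima on both sides were optimised at B3LYP-D3(BJ)/def2-SVP in gas phase. M06-2X/6-31G(d) and ωB97X-D/def2-TZVP enter as single points on those geometries. Two questions remain open. What does each single point do to the barrier at the geometry's own level? And how high is the barrier at each of the three levels? A convention is needed here: unless something else is named, an energy here is an electronic energy at B3LYP-D3(BJ)/def2-SVP in the gas phase and a barrier is counted from the reactant at its lowest located minimum. The transition state computed for this step is a boat.

Take the single points in turn, and ask of each how many kilocalories separate it from the geometry's own level. With B3LYP-D3(BJ)/def2-SVP as the reference, M06-2X/6-31G(d)//B3LYP-D3(BJ)/def2-SVP gives a barrier, counted from the reactant at its lowest located minimum, that is 2.3 kcal/mol higher, in electronic energy in the gas phase. And the other single point? With B3LYP-D3(BJ)/def2-SVP as the reference, ωB97X-D/def2-TZVP//B3LYP-D3(BJ)/def2-SVP gives a barrier, counted from the reactant at its lowest located minimum, that is 4.1 kcal/mol higher, in electronic energy in the gas phase.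

A shift is only a difference, and a careful reader wants the values behind it. How high is the barrier itself? The barrier in electronic energy above the reactant at its lowest located minimum in the gas phase, always with the saddle point and the minima on both sides as optimised at B3LYP-D3(BJ)/def2-SVP, comes to 14.3 kcal/mol at B3LYP-D3(BJ)/def2-SVP, 16.6 kcal/mol at M06-2X/6-31G(d) and 18.4 kcal/mol at ωB97X-D/def2-TZVP.

What of the far end of the path, the energy between the two minima? Here the calculation has a reaction energy of -21.1 kcal/mol in electronic energy between the reactant and the product, each at its lowest located minimum at B3LYP-D3(BJ)/def2-SVP in the gas phase. Next comes a reaction energy of -20.6 kcal/mol in electronic energy between the reactant and the product, each at its lowest located minimum at M06-2X/6-31G(d)//B3LYP-D3(BJ)/def2-SVP in the gas phase. The remaining answer is a reaction energy of -22.3 kcal/mol in electronic energy between the reactant and the product, each at its lowest located minimum at ωB97X-D/def2-TZVP//B3LYP-D3(BJ)/def2-SVP in the gas phase.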